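`[CH:3]#[N+:2][S-:5].CS[CH:9]=[CH2:4]>>CS[C@H:9]1[CH:3]=[N:2][S:5][CH2:4]1`

`N#CC[C:3]#[N+:2][S-:5].CS[CH:9]=[CH2:4]>>CS[C@H:9]1[C:3](CC#N)=[N:2][S:5][CH2:4]1`

One class holds both reactions shown: taken from left to right as drawn, either one is a 1,3-dipolar cycloaddition of a nitrile sulfide to an alkene.

Same in both reactions: the alkene partner on the left, whose C9 carries a methyl sulfide group and whose C4 is the bare methylene end, and the three-atom chain C3, N2, S5 of the other partner, drawn with a triple bond C3-N2, a formal plus on N2 and a formal minus on S5. The right-hand side of each reaction is a single molecule, a five-membered ring. Walking round that ring gives C9, C3, N2, S5, C4 and back to C9. Two bonds form, the same two in the hydrogen member and the cyanomethyl member: C3-C9 is a new bond, and S5-C4 is a new bond. C9-C4 drops to a single bond. C3-N2 is drawn double on the right. Both formal charges are gone there. No pair of bonded atoms comes apart. One group differs, and it sits on C3, an atom whose bonds change. In the hydrogen member, C3 carries a hydrogen on both sides. In the cyanomethyl member, C3 carries the cyanomethyl group on both sides: its methylene carbon is bonded straight to C3, and its cyano group stands one atom away from C3, attached to that methylene carbon.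

Reactants and products keep their gas-phase structures, and the solvent model is applied to these in a single-point calculation; for both members the reaction energy is taken between the separate, relaxed molecules of the two sides, right-hand side less left-hand side; only the medium changes; the reaction energies stay electronic and at B3LYP-D3(BJ)/def2-SVP; lower means more negative or less positive, and a lower member is named only where the two differ by more than 1.0 kcal/mol. Taken in the gas phase, the reaction energy is -46.0 kcal/mol in the hydrogen member's case and -51.6 kcal/mol in the cyanomethyl member's, so that the cyanomethyl member lies 5.6 kcal/mol lower. The hydrogen member has a reaction energy of -43.6 kcal/mol in a conductor-like polarizable continuum model of acetonitrile, the cyanomethyl member one of -47.7 kcal/mol; the two differ by 4.1 kcal/mol, with the cyanomethyl member the lower. The cyanomethyl member's reaction energy less the hydrogen member's equals the energy of an exchange on paper, in which the cyanomethyl member's reaction runs forwards and the hydrogen member's backwards. The step from the gas phase to the conductor-like model of acetonitrile changes the reaction energy of the hydrogen member by +2.4 kcal/mol and that of the cyanomethyl member by +3.9 kcal/mol; with its sign, the difference is -5.6 kcal/mol before and -4.1 kcal/mol after the change, 1.5 kcal/mol apart. For 1,131 pairs from 621 reactions of the class, by size, reaction energies shift by 2.7 kcal/mol in the median and differences change by 0.8 kcal/mol; eight in ten differences change by no more than 1.6 kcal/mol; 879 pairs can be ranked in the gas phase, and in the conductor-like model of acetonitrile the ranking is unchanged in 811, reversed in 2 and lost, as too close, in 66; this pair is part of that count. Given a further pair from this class, the difference in the gas phase serves as the estimate in the conductor-like model of acetonitrile, to within 1.6 kcal/mol eight times out of ten; the ranking is kept in 811 of 879 ranked pairs; for a single reaction energy the median shift is 2.7 kcal/mol, two times the difference's 0.8 kcal/mol or more; what is measured is the change of medium, not the error of the continuum model. In this pair the difference changes by 1.5 kcal/mol, within the rule's 1.6 kcal/mol; in the gas phase as in the conductor-like model of acetonitrile, the lower reaction energy belongs to the cyanomethyl member.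

How often such an estimate holds was counted on some computed cases of the class; for further cases it may hold less often.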